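`N=[C:7]=[N:1][NH:2][CH2:5][CH2:6]O`

Let us take this rearrangement bond by bond. One bond has to be made, C6-C7, and one has to be broken, C6-C5. Everything else in the skeleton stays connected as it was, so keep your eye on C6.

Here is the reactant with its labels: `N=[C:7]=[N:1][NH:2][CH2:5][CH2:6]O`. Read the chain with me. C7 is the middle carbon of the cumulated unit, doubly bonded to a terminal nitrogen that carries a hydrogen on one side and to N1 on the other. N1 is joined to N2, which carries a hydrogen. N2 is joined to the methylene C5, C5 to the methylene C6, and C6 holds the hydroxyl group. Now the product: `[H]/N=[C:7](\[N:1]=[NH+:2]/[CH2-:5])[CH2:6]O`. What has happened to C6? It has left C5 and now stands on C7, and it has taken its hydroxyl group with it. C5 remains on N2 as a terminal methylene drawn with a negative formal charge, N2 is drawn with a positive one, and the double bond that joined C7 to N1 is now drawn between N1 and N2. So the hydroxymethyl group moves from one end of the C5, N2, N1, C7 chain to the other end.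

That leaves you with questions the drawing cannot answer. How high is the climb? Where on the path does the transition state lie? How are the two bonds of C6 placed at that point, and does the change run in one go or in separate episodes?

Two conventions, and then we walk. For the energies, the level is B3LYP-D3(BJ)/def2-SVP in the gas phase and the energies are given in electronic energy, unless something else is named; a barrier is counted from the minimum at the reactant end of the path. For the bonding measures, bond orders are Wiberg bond orders in the IAO basis and charges are IAO charges.

Start with the shape of the whole event, the way you sketch a route on a map: along the path the bonds change in one stage. Where is the summit? In the calculation the transition state lies at 53% of the stretch of the path in which the bonds change. Stop there and look at C6, which now has one partner on either side, C5 and C7. What do its two contacts look like? You find that at 53% of the stretch of the path in which the bonds change the electronic energy at B3LYP-D3(BJ)/def2-SVP in the gas phase is 59.9 kcal/mol above the minimum at the reactant end of the path, with C6-C7 at 2.09 Å (bond order 0.42), C6-C5 at 2.20 Å (0.41). Measured on the progress of the bonds, judged by how far the bond changes have come, the transition state is central.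

How does each of the two bonds pass its own midpoint? For the bond that is made, C6-C7 is half changed at 57% of the stretch of the path in which the bonds change. For the bond that is given up, C6-C5 is half changed at 47% of that stretch.

Now the height, which is the figure you will want to carry away. The path itself has a barrier in electronic energy above the minimum at the reactant end of the path at B3LYP-D3(BJ)/def2-SVP in the gas phase that comes to 59.9 kcal/mol. Energies recomputed on the same geometries yield a barrier in electronic energy above the minimum at the reactant end of the path at ωB97M-V/def2-TZVP//B3LYP-D3(BJ)/def2-SVP in the gas phase that comes to 62.6 kcal/mol.

Walk on past the summit toward the product end and look again at C6 and at the methylene C5 it is leaving. What remains to be seen close to the end of the stretch? There, at 95% of the stretch of the path in which the bonds change the electronic energy at B3LYP-D3(BJ)/def2-SVP in the gas phase is 34.2 kcal/mol above the minimum at the reactant end of the path, with C6-C7 at 1.70 Å (bond order 0.86), C6-C5 at 2.49 Å (0.05).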